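Student: In `c1cc([Se:4]c2ccoc2)co1.C[C:5](=[O:9])[O:1][OH:7]>>c1cc([Se:4](c2ccoc2)=[O:7])co1.C[C:5]([OH:9])=[O:1]`, which bonds are made, which are broken, and what does each molecule become?

Tutor: Two bonds have to be made, Se4-O7 and H7-O9, and two have to be broken, O7-H7 and O7-O1. As drawn, from left to right, this step is an oxidation of a selenide to the selenoxide by a peracid. Let us take the molecules one at a time. On the left stands the selenide `c1cc([Se]c2ccoc2)co1`, which carries two identical furan rings. Each of those rings has five atoms, one of them oxygen. Beside it stands `C[C:5](=[O:9])[O:1][OH:7]`, peracetic acid, the peracid of this step. Its O7 is the outer atom of the oxygen-oxygen link and carries H7. Its O1 is the inner atom of that link and is singly bonded to C5. Its O9 is the carbonyl oxygen, doubly bonded to C5, and C5 and O1 lie between O9 and O7.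

On the right stands the selenoxide `[O:7]=[Se:4](c1ccoc1)c1ccoc1`. Here O7 is bonded to Se4 alone, by a bond drawn double, and it carries no hydrogen. Beside the selenoxide stands `C[C:5](=[O:1])[OH:9]`, acetic acid, in which O9 is the hydroxyl oxygen and carries the former H7. At C5 the two oxygens have exchanged their drawn roles: C5-O9 drops to a single bond, and O1-C5 rises to a double bond. O1 is now the carbonyl oxygen of the acid. All four molecules are drawn without formal charges, the selenoxide included.

In this class two molecules become two others; the geometries, the harmonic frequencies and the energies all come from one level, B3LYP-D3(BJ)/def2-SVP in the gas phase; both reaction energies are differences between the separate, relaxed molecules of the two sides, product side less reactant side. For this step the calculation gives a reaction energy of -20.4 kcal/mol in electronic energy and of -20.5 kcal/mol with zero-point energy: its correction is -0.1 kcal/mol. Zero-point energy is what vibrations hold even at absolute zero: the correction is the product side's zero-point energy less the reactant side's. Across all classes, over 2,071 computed steps in which two molecules become two others (none larger than 23 non-hydrogen atoms), the middle one of the corrections is +1.2 kcal/mol; four in five stay between -0.2 kcal/mol and +1.8 kcal/mol; so a step of no known class is estimated by its electronic reaction energy plus 1.2 kcal/mol, with 1.4 kcal/mol as the margin. A step run backwards has the opposite correction, though, so that estimate holds only for steps like those counted. Among 36 counted steps of this class the median correction is -0.3 kcal/mol; -0.5 kcal/mol to -0.1 kcal/mol holds four in five; this step lies at the upper end of that range. With the class known, take 0.3 kcal/mol off a further step's electronic reaction energy to get the one with zero-point energy, with a margin of 0.2 kcal/mol, as far as that range reaches from the median; the two margins come from how far the corrections scatter; the error of the level itself is in neither. For this step the count of molecules alone leads to -19.2 kcal/mol, the calculation to -20.5 kcal/mol: a gap of 1.3 kcal/mol, inside the count's margin of 1.4 kcal/mol. The class's rule on this step: -20.4 kcal/mol less 0.3 kcal/mol gives -20.7 kcal/mol, 0.2 kcal/mol from the computed -20.5 kcal/mol, inside the class's margin of 0.2 kcal/mol; the nearer estimate is the class's.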